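Take the groups at the reacting atoms as you can read them off the drawing: `[H]/N=[C:6]1\O[C@H](C)[C@@H:7]1[NH2:1]>>[H]/N=[C:6]1\O[C@H](C)[CH-:7][NH2+:1]1`. This step is classed by the bonds that change in it: a carbon-nitrogen bond forms and a carbon-carbon bond breaks; the other members are steps that start from one molecule, taken from two public data sets and computed anew, that share this pattern. The class takes in which changing bonds share an atom and leaves out all else in a structure; in size the members go up to 10 non-hydrogen atoms.

What sits on C6? You find an imino group outside the ring, a carbon-nitrogen double bond whose nitrogen carries one hydrogen, and C6 is also bonded to the ring oxygen. And on C7? You find one hydrogen and the amino group, whose nitrogen N1 carries two hydrogens. The other neighbour of C7 is a ring carbon bearing a methyl group and one hydrogen, and that carbon is bonded to the ring oxygen. What kind of molecule is this, then? It is a neutral four-membered ring containing one oxygen, with the amino group on C7 and the imino group on C6.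

Which bonds change? C6-C7 breaks and C6-N1 forms, and C6 is the atom they share. What is new in the product? You now have a five-membered ring, with N1 as a ring member between C6 and C7. N1 bears two hydrogens and a formal positive charge, while C7 bears one hydrogen and a formal negative charge.

The two barriers are taken from the minimum at the reactant end of the path; one level serves throughout, B3LYP-D3(BJ)/def2-SVP in the gas phase, for geometries and harmonic frequencies too; in this class one molecule passes through the saddle point. To the electronic barrier is added the change in zero-point energy, the energy that a molecule's vibrations keep even at absolute zero. This step's barrier: 67.5 kcal/mol in electronic energy, 65.7 kcal/mol with zero-point energy; the correction is -1.8 kcal/mol. Over 250 counted steps of the class: a median correction of -2.1 kcal/mol, -3.1 kcal/mol to -1.7 kcal/mol for four in five; this step's correction lies inside that range. With 2.1 kcal/mol taken off, the electronic barrier met the barrier with zero-point energy within 1.0 kcal/mol in at least four of five counted steps; the same serves for a further step of the class. Here: 65.4 kcal/mol with the median correction, 65.7 kcal/mol by the calculation: 0.3 kcal/mol apart, inside the margin.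

How often such an estimate holds was counted on some computed cases of the class; for further cases it may hold less often.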